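Student: What actually happens to the atoms when this nitrile ylide meets this alkyne, and where along the way does the transition state lie?

Tutor: Let us take it slowly and begin at the reactant end, where every bond stands as drawn on the left-hand side. Here is the step, with labels on the reacting atoms: `[CH:4]#[N+:7][CH2-:8].C[C:5]#[C:2]c1ccc(F)cc1>>C[C:5]1=[C:2](c2ccc(F)cc2)[CH:4]=[N:7][CH2:8]1`. The step drawn here, read from left to right, is a 1,3-dipolar cycloaddition of a nitrile ylide to an alkyne.

Take the ylide on its own, `[CH:4]#[N+:7][CH2-:8]`. It is a chain of three heavy atoms. C4 carries one hydrogen and is joined to N7 by a triple bond. N7 bears the formal positive charge and is joined by a single bond to C8, a methylene end that bears the formal negative charge. So the two outer atoms of the chain are C4 and C8, with N7 between them.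

Now the alkyne, `C[C:5]#[C:2]c1ccc(F)cc1`. Its triple bond runs between C2 and C5. C5 carries a methyl group, and C2 carries a benzene ring with fluorine on the opposite side of that ring.

The product is `C[C:5]1=[C:2](c2ccc(F)cc2)[CH:4]=[N:7][CH2:8]1`. It holds a new ring of five members. Reading round that ring, you pass C5, C2, C4, N7 and C8. The methyl group stays on C5 and the fluorophenyl ring stays on C2. Two new bonds form, C4-C2 and C8-C5. C2-C5, a triple bond in the alkyne, is drawn double in the product, and so is C4-N7, a triple bond in the ylide.

Two conventions come next. Read every energy as electronic energy at B3LYP-D3(BJ)/def2-SVP in the gas phase unless the sentence names something else, and every barrier as measured from the complex of the two partners. By bond order is meant the Wiberg bond order in the IAO basis, by charge the IAO charge. The path has a single stage.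

Keep your eye on the two gaps, C4-C2 and C8-C5, and walk forward along the path. 25% into the stretch of the path in which the bonds change, the electronic energy at B3LYP-D3(BJ)/def2-SVP in the gas phase stands at 15.2 kcal/mol above the complex of the two partners; C4-C2 is 2.48 Å long (bond order 0.19), C8-C5 is 2.45 Å long (0.21).

Where does the transition state lie? The transition state lies at 26% of the stretch of the path in which the bonds change.

How high is the barrier there? The calculation finds a barrier in electronic energy above the complex of the two partners at B3LYP-D3(BJ)/def2-SVP in the gas phase that comes to 15.2 kcal/mol. Beside it stands a barrier in electronic energy above the complex of the two partners at ωB97M-V/def2-TZVP//B3LYP-D3(BJ)/def2-SVP in the gas phase that comes to 16.2 kcal/mol.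

And how early or late is this transition state? Early or late is judged here by the bond orders: on average the two forming bonds have come 20% of their way at the transition state (early under 40%, late over 60%), which makes it early; the place on the way, in per cent of the stretch, is a second measure.

Now return to C4-C2 and C8-C5 on the product side of the transition state. 99% into the stretch of the path in which the bonds change, the electronic energy at B3LYP-D3(BJ)/def2-SVP in the gas phase stands at 65.7 kcal/mol below the complex of the two partners; C4-C2 is 1.60 Å long (bond order 1.01), C8-C5 is 1.58 Å long (0.98). From the point at 99% of that stretch the energy has 18.1 kcal/mol yet to fall to the minimum at the product end of the path. The step as a whole comes with a reaction energy of -83.8 kcal/mol in electronic energy between the minima at the two ends of the path at B3LYP-D3(BJ)/def2-SVP in the gas phase.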